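`CCC[C:9]#[N+:8][S-:4].C[C:3](C)=[CH2:6]`

The propyl chain sits on C9 of `CCC[C:9]#[N+:8][S-:4]`, and C9 is triple-bonded to N8, which bears the formal positive charge. S4 stands at the other end of this three-atom chain, carries the formal negative charge and has no substituent at all. In `C[C:3](C)=[CH2:6]` the double bond joins C3, which bears two methyl groups, to C6, a methylene end with only hydrogens on it. Each partner thus has two unlike ends.

How can these ends meet? Two pairings exist, and in each of them two bonds form and a five-membered ring closes. On the substituted carbon at carbon path, C9-C3 and S4-C6 form and the product is `CCC[C:9]1=[N:8][S:4][CH2:6][C:3]1(C)C`. On the substituted carbon at sulfur path, C9-C6 and S4-C3 form and the product is `CCC[C:9]1=[N:8][S:4][C:3](C)(C)[CH2:6]1`. Both pairings share the rest of the change: C3-C6 drops to a single bond, and C9-N8 drops to a double bond. The two rings carry the same groups and differ in the neighbour of the carbon with two methyl groups: C9 in the one ring, S4 in the other.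

Which pairing should have the lower barrier? The forecaster reasoned that C9 would be the electrophilic end and S4 the nucleophilic end. It reasoned that the methyl groups would push density away from C3 and that the filled orbital of the double bond would have its larger lobe on C6. The forecaster expected that the strongest orbital pairing would join C6 to C9 and leave C3 for S4. The forecaster argued that a propyl chain on C9 and two methyl groups on C3 would stand too close across one forming bond. The forecaster judged that S4 would tolerate a partner with two methyl groups, since it would carry no substituent and would form a long bond. The forecaster expected that the substituted carbon at sulfur path would have the lower barrier, and it guessed a figure for the gap.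

From here on, energies are given in electronic energy at ωB97M-V/def2-TZVP//B3LYP-D3(BJ)/def2-SVP in the gas phase, unless something else is named, and a barrier is counted from the separated molecules. The blind forecast that the substituted carbon at sulfur path would have the lower barrier holds: the barrier in electronic energy above the separated molecules at ωB97M-V/def2-TZVP//B3LYP-D3(BJ)/def2-SVP in the gas phase on the substituted carbon at carbon path, 13.6 kcal/mol, is higher than that on the substituted carbon at sulfur path, 11.4 kcal/mol. On the size of the gap, the blind forecast of 2.5 kcal/mol for the gap by which the substituted carbon at sulfur path would lie below the other, both barriers taken in electronic energy above the separated molecules at ωB97M-V/def2-TZVP//B3LYP-D3(BJ)/def2-SVP in the gas phase, came out 0.3 kcal/mol too large, which counts as a hit.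

Next come the saddle points themselves. The charges are IAO charges and the bond orders are of Wiberg's kind, in the IAO basis, at B3LYP-D3(BJ)/def2-SVP. How far have the new bonds come? One saddle point has lengths of 2.27 Å for C9-C3 and 2.68 Å for S4-C6 at the transition state of the substituted carbon at carbon path, and S4-C6 and C9-C3 are about equally far along at the transition state of the substituted carbon at carbon path. Its rival has lengths of 2.19 Å for C9-C6 and 2.87 Å for S4-C3 at the transition state of the substituted carbon at sulfur path. The transition state is early in both paths.

What does that leave for the verdict? In the calculation, the barrier in electronic energy above the separated molecules at ωB97M-V/def2-TZVP//B3LYP-D3(BJ)/def2-SVP in the gas phase of the substituted carbon at sulfur path lies 2.2 kcal/mol below that of the substituted carbon at carbon path. The substituted carbon at sulfur path is favoured over the substituted carbon at carbon path, of the paths computed.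

Where do the two rings end up? Here the two products stand side by side: the reaction energy in electronic energy between the separate, relaxed molecules of the two sides at ωB97M-V/def2-TZVP//B3LYP-D3(BJ)/def2-SVP in the gas phase on the substituted carbon at carbon path, -48.7 kcal/mol, and that on the substituted carbon at sulfur path, -49.1 kcal/mol, are about the same. The method used for the geometries has its own barriers: the barrier in electronic energy above the separated molecules at B3LYP-D3(BJ)/def2-SVP in the gas phase on the substituted carbon at carbon path, 8.7 kcal/mol, is higher than that on the substituted carbon at sulfur path, 6.0 kcal/mol.

Now the charges at the two saddle points. On the alkene carbons, the calculation finds a charge of -0.29 e on C6 at the transition state of the substituted carbon at carbon path beside a charge of 0.00 e on C3. The rival saddle point carries a charge of -0.33 e on C6 at the transition state of the substituted carbon at sulfur path beside a charge of 0.07 e on C3. At the carbon end of the three-atom chain, the charge on C9 at the transition state of the substituted carbon at sulfur path, 0.13 e, is more positive than that at the transition state of the substituted carbon at carbon path, 0.10 e. At its sulfur end, the charge on S4 at the transition state of the substituted carbon at sulfur path, -0.06 e, is more negative than that at the transition state of the substituted carbon at carbon path, 0.02 e.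

Does the charge on S4 go along with the barrier here?

In this pair the lower barrier in electronic energy above the separated molecules at ωB97M-V/def2-TZVP//B3LYP-D3(BJ)/def2-SVP in the gas phase goes with the more negative charge on S4 at the transition state.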